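The forecaster saw the structures and nothing of the calculation: no energy, no distance, no charge. What lay before it was the step `CC[C:7]#[N+:6][CH2-:3].CN(C)C(=O)[C:2]#[CH:9]>>CC[C:7]1=[N:6][CH2:3][C:2](C(=O)N(C)C)=[CH:9]1`, with the bonds that change marked on it. The step drawn here, read from left to right, is a 1,3-dipolar cycloaddition of a nitrile ylide to an alkyne. Partner A is `[CH2-:3][N+:6]#[C:7]CC`, which bears C3, N6 and C7, and partner B is `[CH:9]#[C:2]C(=O)N(C)C`, which bears C2 and C9.

A chemist can read a fair amount off that drawing. On partner A, N6 stands between C3, the methylene end, and C7, the carbon that bears the ethyl group. On partner B, C2 bears the dimethylamide group and C9 is the terminal alkyne carbon with its hydrogen. Two bonds form, C7-C9 and C3-C2. The product is a five-membered ring.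

The forecaster reasoned that C3 was the nucleophilic end of the dipole and C7 the electrophilic end, which is probably mistaken, as the nucleophilic end of a simple nitrile ylide is usually the nitrile carbon, here C7. It reasoned that the dimethylamide group polarised the alkyne and left C9 as the electrophilic carbon. To the forecaster, C2 was the weaker electrophile. From its reading of the dipole, it thought that C3 meeting C2 was a mismatched pairing, so the two new bonds should come out at similar lengths. The forecaster expected C3-C2 to be somewhat the shorter of the two, because the carbanion end should reach in first.

On the energy, the forecaster expected a low electronic barrier because the dipole looked very reactive. It expected the free energy to add a cost for bringing two molecules into one ordered structure, and it expected the supposed mismatch to add a further cost. The forecaster concluded that the transition state would be early, because both forming bonds should still be long there and the ring closure should release a great deal of energy.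

Now to the calculation. The path runs in one stage, and the transition state carries a single imaginary frequency of 246i cm-1. C7-C9 makes up 51% of the stretching of the two forming bonds in the imaginary mode, and C3-C2 makes up 49% of the stretching of the two forming bonds in the imaginary mode.

Start with the distances, the easiest thing to picture on a model. The optimised structure has a C7-C9 distance of 2.35 Å at the transition state. The forecast of 2.40 Å for C7-C9 proved 0.05 Å too long, which counts as a hit. For comparison, the path ends with a C7-C9 distance of 1.48 Å at the product end of the path.

The other end of the dipole comes next, with a C3-C2 distance of 2.69 Å at the transition state. The forecast of 2.25 Å for C3-C2 proved 0.44 Å too short. Here the path ends with a C3-C2 distance of 1.51 Å at the product end of the path. C3-C2 at the transition state, 2.69 Å, is longer than C7-C9, 2.35 Å. The guess that C3-C2 would be the shorter of the two did not hold.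

Distances tell only part of the story, so the electrons come next. By bond order is meant the Wiberg bond order in the IAO basis, by charge the IAO charge, at B3LYP-D3(BJ)/def2-SVP. The new contacts show a bond order of 0.23 for C7-C9 at the transition state and a bond order of 0.13 for C3-C2. Two bonds already in place carry a bond order of 2.60 for C9-C2 and a bond order of 1.51 for C3-N6. C7-C9 has made 21% of its change in bond order, and C3-C2 has made 13% of its change in bond order. On average the two forming bonds stand at 17% of their change in bond order, with a synchronicity of 0.78 at the transition state. As to the position along the path, the blind forecast that the transition state would be early holds: the transition state is early.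

Charge also moves between the two molecules on the way there. Partner A has given up 0.18 e of charge at the transition state, and partner B has taken up 0.18 e of charge at the transition state. Atom by atom, the dipole carbon C7 carries a charge of -0.10 e on C7 at the reactant end of the path against a charge of 0.05 e on C7 at the transition state. Its partner at the other end, C3, shows a charge of -0.28 e on C3 at the reactant end of the path against a charge of -0.25 e on C3 at the transition state. On the alkyne, C9 has a charge of -0.16 e on C9 at the reactant end of the path against a charge of -0.20 e on C9 at the transition state. Its neighbour C2 has a charge of -0.09 e on C2 at the reactant end of the path against a charge of -0.12 e on C2 at the transition state.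

That leaves the energy, which is what decides whether a chemist would bother with the step. Unless something else is named, an energy here is a free energy (harmonic, 1 atm) at M06-2X/def2-TZVP on geometries from B3LYP-D3(BJ)/def2-SVP in the gas phase and a barrier is counted from the separated molecules. Bending the molecules into shape takes 6.9 kcal/mol of electronic energy to distort partner A into its transition-state shape at B3LYP-D3(BJ)/def2-SVP in the gas phase. The alkyne needs 4.3 kcal/mol of electronic energy to distort partner B into its transition-state shape at B3LYP-D3(BJ)/def2-SVP in the gas phase. Against that cost stands an electronic interaction energy of -12.0 kcal/mol between the two distorted partners at the transition state at B3LYP-D3(BJ)/def2-SVP in the gas phase.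

Over the whole step the calculation arrives at a reaction energy of -74.1 kcal/mol between the separate, relaxed molecules of the two sides, in free energy (harmonic, 1 atm) at M06-2X/def2-TZVP//B3LYP-D3(BJ)/def2-SVP in the gas phase. The climb to the transition state comes out as a 14.4 kcal/mol barrier above the separated molecules, in free energy (harmonic, 1 atm) at M06-2X/def2-TZVP//B3LYP-D3(BJ)/def2-SVP in the gas phase. The blind forecast of 22.0 kcal/mol for the barrier in free energy (harmonic, 1 atm) above the separated molecules at M06-2X/def2-TZVP//B3LYP-D3(BJ)/def2-SVP in the gas phase proved 7.6 kcal/mol too high.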